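What has to happen in `C[OH:4].[H]/N=[CH:3]\[CH:9]=N/[H]>>[H]/N=[CH:3]\[O:4]C.N=[CH2:9]`, and how high is the barrier for it?

Two bonds have to be made, H4-C9 and O4-C3, and two have to be broken, O4-H4 and C9-C3. Sorted by what happens to the bonds, this step stands with steps that start from two molecules, from a public data set, recomputed at one level, in which likewise a carbon-hydrogen bond forms, a carbon-oxygen bond forms, a carbon-carbon bond breaks and a hydrogen-oxygen bond breaks. Membership goes by the changing bonds and by which of them share an atom, not by what else the molecules bear; the largest member has 10 non-hydrogen atoms.

Take the two molecules in turn. The smaller one is methanol, `C[OH:4]`: O4 carries a methyl group and the hydrogen H4, and H4 is the atom that changes partner. The other is ethanediimine, `[H]/N=[CH:3]\[CH:9]=N/[H]`, a chain of two carbons, C3 and C9, joined by a single bond. Each of these carbons bears one hydrogen and a double bond to a nitrogen, and each nitrogen bears one hydrogen. Both ends of this molecule are drawn alike. Only the labels tell C3 from C9. All the species of the step are neutral as drawn. At the saddle point the reacting atoms H4, O4, C3 and C9 form a ring of four atoms.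

The step takes two molecules to two molecules, and each product holds one carbon of the chain. The first product is methyl formimidate, `[H]/N=[CH:3]\[O:4]C`, and what is new in it is that C3 now bears O4, with its methyl group, in place of C9. The second is methanimine, `[CH2:9]=N`, and what is new in it is that C9 now bears the former H4 in place of C3, which makes it a carbon with two hydrogens.

Both barriers count from the separated molecules, at B3LYP-D3(BJ)/def2-SVP, with geometries and harmonic frequencies of that level, as ideal gases at 298.15 K and 1 atm each; in this class two molecules meet at the saddle point. A free energy of activation holds more than the electronic barrier: the changes in zero-point energy and thermal enthalpy, and the entropy change times minus the temperature. This step's barrier: 72.5 kcal/mol in electronic energy, 78.9 kcal/mol in free energy; the correction is +6.4 kcal/mol. Taken alone the entropy term amounts to +10.2 kcal/mol; joining two freely moving molecules into one unit at the saddle point trades translation and rotation for vibration. 66 of this class's steps give a median correction of +7.8 kcal/mol; their middle four fifths span +6.5 kcal/mol to +9.8 kcal/mol; the step told here lies under that range. An estimate for a further step of the class: its electronic barrier and 7.8 kcal/mol on top, give or take 2.0 kcal/mol; at least four counted steps in five bear that out. Applied here the rule yields 80.3 kcal/mol, the calculation 78.9 kcal/mol; that leaves 1.4 kcal/mol, which is inside the margin; the margin is the greater distance from the median to an end of the range, so a step past the end nearer the median may still fall inside it. B3LYP-D3(BJ)/def2-SVP puts this step's electronic barrier too low: on the same geometries ωB97M-V/def2-TZVP gives 80.7 kcal/mol.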